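The left side of `COc1cc[c:1]([N:6]=[N+:8]=[N-:9])[n:3]c1>>COc1cc[c:1]2[n:6][n:8][n:9][n:3]2c1` carries an azide group on ring carbon C1 of a pyridine, and C1 stands right beside the ring nitrogen N3. The step drawn here, read from left to right, is an azide-tetrazole ring closure. Para to C1 the same ring bears a methoxy group, and the ring carbon between that position and N3 carries a hydrogen. The azide chain runs from C1 through N6 and N8 to the end nitrogen N9. As drawn, N8 bears a positive formal charge and N9 a negative one, and N9 has N8 as its sole neighbour. N3 has two neighbours, C1 and a ring carbon. The product, `COc1cc[c:1]2[n:6][n:8][n:9][n:3]2c1`, is a bicycle with no formal charges: a five-membered ring of four nitrogens and one carbon, fused to a six-membered ring. The two rings share C1 and N3. The one new bond is N3-N9, which joins the end of the chain to the ring nitrogen and closes the new ring. No bond is gone in the drawing. On the product side N3 has three neighbours and N9 has two. C1-N6, a single bond in the azide as drawn, gains double-bond character in the new ring. Each reaction energy is taken between the reactant and the product, each at its lowest located minimum; all energies are electronic energies in the gas phase; the geometries come from B3LYP-D3(BJ)/def2-SVP and stay the same at both levels. For this step the calculation gives a reaction energy of 1.7 kcal/mol at B3LYP/def2-SVP and of 0.9 kcal/mol at B3LYP-D3(BJ)/def2-SVP: a shift of -0.8 kcal/mol. In this class, with 401 steps counted, shifts run from -1.2 kcal/mol to -0.3 kcal/mol in eight cases of ten, with a median of -0.8 kcal/mol; this step is among those counted and lies inside that span. Given a further step of the class, take 0.8 kcal/mol off its reaction energy at B3LYP/def2-SVP to estimate the one at B3LYP-D3(BJ)/def2-SVP, allowing 0.5 kcal/mol, that span's farthest reach from its median; the margin tells how well the one level can stand in for the other in this class, not how accurate either is. On this step 1.7 kcal/mol less 0.8 kcal/mol gives 0.9 kcal/mol, which is the value computed at B3LYP-D3(BJ)/def2-SVP to the tenth. With the geometries unchanged, a better level, ωB97M-V/def2-TZVP, gives this step a reaction energy of -5.2 kcal/mol. In electronic energy the step is therefore downhill, not uphill.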